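Start with the bonds to be made and broken in this step, `CC(=O)O[CH:8]=[CH2:3].Fc1cc(F)cc([C:4](=[O:5])[O:6][OH:2])c1>>CC(=O)O[C@H:8]1[CH2:3][O:2]1.Fc1cc(F)cc([C:4]([OH:5])=[O:6])c1`: C3-O2, C8-O2 and H2-O5 form, while O2-H2 and O2-O6 break. What else changes in the drawing? C3-C8 drops to a single bond, C4-O5 drops to a single bond, and O6-C4 rises to a double bond. Follow O2, then, and you see it part from O6 and end up bonded to both C3 and C8. In the product, C3, C8 and O2 make a three-membered ring. And H2? It ends up on O5, on the acid that remains.

As drawn, from left to right, this step is an epoxidation of an alkene by a peracid (the Prilezhaev reaction).

The saddle point and the minima on both sides were optimised at B3LYP-D3(BJ)/def2-SVP, and each other level you meet here is a single point on those geometries. So you have two open questions. How high is the barrier of this step? And how far does that number differ from level to level?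

For the energies, the level here is B3LYP-D3(BJ)/def2-SVP in the gas phase and the kind of energy electronic energy, save where another is named; a barrier is measured from the separated molecules. Take the shifts to begin with, since they answer your second question. In the calculation, with B3LYP-D3(BJ)/def2-SVP as the reference, B3LYP/6-31G(d)//B3LYP-D3(BJ)/def2-SVP gives a barrier, counted from the separated molecules, that is 3.4 kcal/mol higher, in electronic energy in the gas phase. Now ask the same of ωB97X-D/def2-SVP. Again by calculation, with B3LYP-D3(BJ)/def2-SVP as the reference, ωB97X-D/def2-SVP//B3LYP-D3(BJ)/def2-SVP gives a barrier, counted from the separated molecules, that is 10.0 kcal/mol higher, in electronic energy in the gas phase.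

What are the barriers themselves? As computed, on the geometries optimised at B3LYP-D3(BJ)/def2-SVP, the saddle point's and those of the minima on both sides, the barrier in electronic energy above the separated molecules in the gas phase comes to 9.8 kcal/mol at B3LYP-D3(BJ)/def2-SVP, 13.2 kcal/mol at B3LYP/6-31G(d) and 19.8 kcal/mol at ωB97X-D/def2-SVP.

Now look at the far end of the path. How much energy lies between the two sides of the drawing? You can start from a reaction energy of -49.1 kcal/mol at B3LYP-D3(BJ)/def2-SVP in the gas phase, in electronic energy, between the separate, relaxed molecules of the two sides. Next in your list comes a reaction energy of -47.8 kcal/mol at B3LYP/6-31G(d)//B3LYP-D3(BJ)/def2-SVP in the gas phase, in electronic energy, between the separate, relaxed molecules of the two sides. The calculation closes the list with a reaction energy of -55.3 kcal/mol at ωB97X-D/def2-SVP//B3LYP-D3(BJ)/def2-SVP in the gas phase, in electronic energy, between the separate, relaxed molecules of the two sides.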